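`C=[C:4](C)[NH:5]N.N[CH:9]=[O:8]`

Four atoms make up the ring in which the bonds change at the saddle point: C4, N5, C9 and O8. The whole step is `C=[C:4](C)[NH:5]N.N[CH:9]=[O:8]>>C=[C:4](C)[O:8][C@H:9](N)[NH:5]N`. One partner, `C=[C:4](C)[NH:5]N`, carries the hydrazine nitrogen N5 on the alkene carbon C4, which also bears a methyl group. The other, `N[CH:9]=[O:8]`, is an amide whose carbonyl carbon C9 holds one hydrogen and an amino group.

Reading the product `C=[C:4](C)[O:8][C@H:9](N)[NH:5]N` against the two starting molecules shows what has to happen. N5-C9 forms. C4-O8 forms. N5-C4 breaks. C9-O8 drops to a single bond. In effect the carbonyl group slips in between C4 and N5, and C9 ends up as a carbon with four different neighbours: the oxygen, the amino group, the hydrazine nitrogen and a hydrogen.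

For somebody who plans a synthesis, the question is how high the hill is. A second question comes with it: how much does the number depend on the level chosen for the energy, when the structures stay as they were optimised?

A word on conventions comes before any number: unless something else is named, an energy here is an electronic energy at B3LYP-D3(BJ)/def2-SVP in the gas phase, and a barrier is counted from the separated molecules. At the geometry's own level the calculation finds a 56.5 kcal/mol barrier in electronic energy above the separated molecules at B3LYP-D3(BJ)/def2-SVP in the gas phase.

Next come single points on the same optimised structures, beginning with the level whose name is nearest. This one yields a 62.4 kcal/mol barrier in electronic energy above the separated molecules at B3LYP/def2-SVP//B3LYP-D3(BJ)/def2-SVP in the gas phase. As for the shift, set against B3LYP-D3(BJ)/def2-SVP, B3LYP/def2-SVP//B3LYP-D3(BJ)/def2-SVP raises the barrier, counted from the separated molecules, by 5.9 kcal/mol, both in electronic energy in the gas phase.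

What remains is the level with another name and another basis set, and the computed result there is a 57.6 kcal/mol barrier in electronic energy above the separated molecules at M06-2X/def2-TZVP//B3LYP-D3(BJ)/def2-SVP in the gas phase.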